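Which bonds have to be made and which broken to get from one side to the other of `C[Si](C)(C)[N:4]=[N+:3]=[N-:6].O=[N+]([O-])[CH:8]=[CH2:9]>>C[Si](C)(C)[N:4]1[N:3]=[N:6][C@H:8]([N+](=O)[O-])[CH2:9]1`? The step drawn here, read from left to right, is a 1,3-dipolar cycloaddition of an azide to an alkene. Start with the two bonds that have to be made: N4-C9 and N6-C8, both new on the product side. No link between two atoms is lost outright, while N4-N3 drops to a single bond and C9-C8 drops to a single bond. Now take the molecules one at a time. On the left stands trimethylsilyl azide: a silicon atom with three methyl groups, bonded to N4 of an unbranched chain of three nitrogens, N4, N3 and N6, with a formal positive charge on N3 and a formal negative charge on N6. Its partner is nitroethene, in which C8 carries the nitro group and one hydrogen, and C9 is a methylene end. On the right stands a single molecule with a ring of five atoms, running N4, N3, N6, C8, C9 and back to N4. The ring holds one double bond, between N3 and N6, and the formal charges on N3 and N6 are gone. The silyl group is on N4, and C8, bearing the nitro group, is drawn as a stereocentre of one configuration. The comparison is of electronic energies in the gas phase; both levels are run on one set of geometries, from B3LYP-D3(BJ)/def2-SVP; by reaction energy is meant the difference between the separate, relaxed molecules of the two sides. The reaction energy of this step is -20.7 kcal/mol at M06-2X/def2-TZVP, -24.1 kcal/mol at ωB97M-V/def2-TZVP; that is a shift of -3.4 kcal/mol. In this class, with 636 steps counted, the median shift is -3.4 kcal/mol and eight of ten fall between -4.0 kcal/mol and -2.8 kcal/mol; this step is among those counted and lies inside that span. As to a further step of the class, take 3.4 kcal/mol off its reaction energy at M06-2X/def2-TZVP to estimate the one at ωB97M-V/def2-TZVP, with a margin of 0.6 kcal/mol (how far the span above reaches from its median); it is the shift's spread that the margin measures: how near either level comes to the true value is another matter. Worked on this step, -20.7 kcal/mol less 3.4 kcal/mol makes -24.1 kcal/mol: the value at ωB97M-V/def2-TZVP, to the tenth.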